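What happens to this cation bond by bond, and how far does its barrier depend on the kind of calculation?

Here is the reaction as drawn, with labels on the reacting atoms: `C[C:1](=[CH2:9])[C:5](=[OH+])/[CH:2]=[CH:8]/C(F)(F)F>>C[C+:1]1[CH2:9][C@@H:8](C(F)(F)F)[CH:2]=[C:5]1O`.

Start with the groups at those atoms. The central carbon, C5, carries the oxygen, drawn as a protonated carbonyl with the positive charge on oxygen, and it joins two unsaturated arms. On one side stands C1, which bears a methyl group and is double-bonded to the methylene end, C9. On the other side stands C2, which bears one hydrogen and is double-bonded to C8. C8 bears one hydrogen and the trifluoromethyl group, and that group stands trans to C5 across the double bond.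

As drawn, from left to right, this step is a Nazarov cyclisation.

Now read across the arrow. The reactant is one molecule, so the ring closes within it. Nothing is lost or added: both sides hold the same atoms and carry one positive charge. The far ends of the two arms, C9 and C8, are the atoms that meet, and C9-C8 forms. It is the one new bond in the drawing. C9-C1 drops to a single bond, and C2-C8 drops to a single bond. C5-C2 rises to a double bond.

The product, `C[C+:1]1[CH2:9][C@@H:8](C(F)(F)F)[CH:2]=[C:5]1O`, holds a five-membered ring made of C1, C9, C8, C2 and C5. C8 is now a stereocentre, drawn with a defined configuration. C5 now carries a hydroxyl group, and the positive charge is drawn on C1, which still bears its methyl group.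

Electronic energies in the gas phase, barriers from the reactant at its lowest located minimum; both levels on geometries from B3LYP-D3(BJ)/def2-SVP. At B3LYP-D3(BJ)/def2-SVP this step's barrier is 17.0 kcal/mol, at B3LYP-D3(BJ)/def2-TZVP 17.4 kcal/mol: a move by +0.4 kcal/mol. Eight of ten of the 130 steps of its class computed alike show a move between -1.5 kcal/mol and +0.2 kcal/mol, with a median of -0.4 kcal/mol: this step lies over the upper end of that span. A small median move, -0.4 kcal/mol: what counts on a next step of this class computed alike is the allowance, 1.1 kcal/mol around the barrier at B3LYP-D3(BJ)/def2-SVP with the median added: it held in eight of ten or more of these steps. On this step itself 17.0 kcal/mol with the median added gives 16.6 kcal/mol, 0.8 kcal/mol from the 17.4 kcal/mol at B3LYP-D3(BJ)/def2-TZVP: within that allowance; the allowance is the longer of the span's two sides, so a step beyond the span's nearer end can still lie within the allowance; with nothing added the two barriers lie 0.4 kcal/mol apart; this step is one of the 130 steps counted.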